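`[BH3-:5][NH3+:9].N#CC[N:1]=[CH2:7]>>[BH2:5][NH2:9].N#CC[NH:1][CH3:7]`

`[BH3-:5][NH3+:9].Fc1cc(F)cc([N:1]=[CH2:7])c1>>[BH2:5][NH2:9].Fc1cc(F)cc([NH:1][CH3:7])c1`

One class holds both reactions shown: taken from left to right as drawn, either one is a transfer of two hydrogens from an amine borane to an imine.

Common to the cyanomethyl member and the 3,5-difluorophenyl member is the amine borane on the left-hand side, `[BH3-:5][NH3+:9]`, in which B5 bears H5 and N9 bears H9, with a formal negative charge on B5 and a formal positive charge on N9. Beside it stands an imine whose double bond joins N1 to the methylene end C7. The right-hand side of each reaction holds two neutral molecules. One is `[BH2:5][NH2:9]`, with B5 and N9 free of formal charge and two hydrogens on each. The other is a secondary amine in which N1 bears the former H9 and C7 has become a methyl carbon bearing the former H5. Two bonds form, H9-N1 and H5-C7. Two bonds break, H9-N9 and B5-H5. C7-N1 drops to a single bond. The one group that is changed sits directly on N1, an atom whose bonds change, on the left-hand and on the right-hand side alike. In the cyanomethyl member it is joined to N1 through a methylene carbon that bears the cyano group. In the 3,5-difluorophenyl member it is a benzene ring joined to N1 through a ring carbon, and its two fluorine atoms stand further off.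

The same structures, those optimised in the gas phase, are used in both media; right-hand side less left-hand side, taken between the separate, relaxed molecules of the two sides: that is either member's reaction energy; reaction energies are ranked with their signs, the more negative being the lower, and not ranked at 1.0 kcal/mol or less apart; only the medium changes; the reaction energies stay electronic and at B3LYP-D3(BJ)/def2-SVP. The cyanomethyl member has a reaction energy of -35.3 kcal/mol in the gas phase, the 3,5-difluorophenyl member one of -37.5 kcal/mol: the 3,5-difluorophenyl member is lower in reaction energy by 2.2 kcal/mol. In a conductor-like polarizable continuum model of acetonitrile the cyanomethyl member shows a reaction energy of -23.8 kcal/mol, the 3,5-difluorophenyl member one of -27.7 kcal/mol; the difference comes to 3.9 kcal/mol, and the lower value belongs to the 3,5-difluorophenyl member. The difference, the 3,5-difluorophenyl member's reaction energy less the cyanomethyl member's, is what a formal exchange would cost or give: the 3,5-difluorophenyl member's reaction forwards together with the cyanomethyl member's backwards. Between the gas phase and the conductor-like model of acetonitrile the shifts in reaction energy are +11.5 kcal/mol for the cyanomethyl member, +9.8 kcal/mol for the 3,5-difluorophenyl member; the difference was -2.2 kcal/mol and becomes -3.9 kcal/mol: a change of 1.7 kcal/mol. In this class, where 151 pairs of 125 reactions are counted, the median sizes are 10.8 kcal/mol for the shift of a reaction energy and 0.5 kcal/mol for the change of a difference; in eight pairs out of ten the change stays at 1.1 kcal/mol or less; ranking is possible in the gas phase for 95 pairs: in the conductor-like model of acetonitrile the ranking comes out the same in 91, opposite in none, too close to call in 4; this pair was itself counted. Given a further pair from this class, no correction is applied: the difference in the gas phase is taken over in the conductor-like model of acetonitrile, and eight times out of ten that misses by 1.1 kcal/mol or less; the ranking is kept in 91 of 95 ranked pairs; single reaction energies are shifted at least twice as much, 10.8 kcal/mol against 0.5 kcal/mol in the median; the accuracy of the continuum model is not what these counts test. The rule, applied to this pair, misses by 1.7 kcal/mol, outside the 1.1 kcal/mol allowed; in the gas phase as in the conductor-like model of acetonitrile, the lower reaction energy belongs to the 3,5-difluorophenyl member.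

How often such an estimate holds was counted on some computed cases of the class; for further cases it may hold less often.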